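Here is what we have on the board, the substrate and the allyl bromide: `C(CC)[N:9]1CCCN(c2n(CCOCC)c3ccccc3n2)CC1.[CH2:6](C=C)[Br:8]>>C=C[CH2:6][N@+:9]1(CCC)CCCN(c2nc3ccccc3n2CCOCC)CC1.[Br-:8]`. N9 is a ring nitrogen with three carbon neighbours, one of them in a propyl group. The other ring nitrogen carries a benzimidazole with an ether chain on it. C6 is a methylene carbon with Br8 on one side and a vinyl group on the other. So N9-C6 forms and C6-Br8 breaks, and the product carries a positive charge on N9 beside a bromide anion.

What happens here is a substitution of halide by a tertiary amine.

What should we look for from the drawing alone? The forecaster reasoned that nothing around the two molecules would stabilise the developing charge separation. The forecaster expected the vinyl group to stabilise the transition state. Bromide should be a good leaving group with a fairly weak bond to carbon, and N9 should be a strongly basic amine. The forecaster thought that the groups on N9 would hinder close approach. The forecaster judged that these effects would balance. The forecaster reasoned that the charge transfer needed would stretch C6-Br8 in the transition structure. The groups on N9 should also keep N9-C6 from closing further.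

Now we turn to the two bonds in the calculated structures. For comparison, the calculation gives C6-Br8 of length 1.96 Å at the reactant end and N9-C6 at 1.52 Å at the product end. The optimised structure shows lengths of 2.00 Å for N9-C6 and 2.56 Å for C6-Br8 at the saddle and an angle N9-C6-Br8 of 163° at the saddle point. The blind guess of 2.12 Å for N9-C6 at the transition state turned out 0.12 Å too long. On the bond to the leaving bromine, the guess of 2.50 Å for C6-Br8 turned out 0.06 Å too short.

Let us put bond orders on the board as well. GFN2-xTB provided charges and Wiberg bond orders. We read N9-C6 with a bond order of 0.35 at the saddle point beside C6-Br8 with a bond order of 0.44. Which of the two molecules gives electrons? The substrate has given up charge at the saddle point, and the allyl bromide has taken up charge at the saddle point.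

Now the height of the barrier. A neural network potential named OrbMol v2 produced both energies and geometries. The scale is gas-phase electronic energy, from the two partners' complex, unless said otherwise. The computation yields a 23.7 kcal/mol barrier. The blind guess of 15.0 kcal/mol for the barrier came out 8.7 kcal/mol too low. The path was traced from one initial conformer. The potential approximates ωB97M-V with def2-TZVPD.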